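What does the step `N#C[C:3]1=[C:9](c2ccc(Cl)cc2)[C@H:2]2O[C@@H:4]1[CH:5]=[CH:1]2>>N#C[C:3]#[C:9]c1ccc(Cl)cc1.o1[cH:2][cH:1][cH:5][cH:4]1` do to the bonds between its labelled atoms, and what does it come to in energy?

C3 carries a cyano group and C9 a para-chlorophenyl group, and a double bond joins these two carbons. C9 is bonded to the bridgehead carbon C2, and C3 to the bridgehead carbon C4. C2 and C4 each bear one hydrogen and the bridging oxygen. As drawn, from left to right, this step is a retro-Diels-Alder loss of an alkyne from a 7-oxanorbornadiene to a furan.

The one molecule on the left, `N#C[C:3]1=[C:9](c2ccc(Cl)cc2)[C@@H:2]2[CH:1]=[CH:5][C@H:4]1O2`, is a six-membered carbon ring spanned by a single oxygen bridge, and it holds two carbon-carbon double bonds, C3-C9 and C1-C5. The right side has two molecules: the alkyne `N#C[C:3]#[C:9]c1ccc(Cl)cc1` and furan `[cH:5]1[cH:1][cH:2]o[cH:4]1`, a five-membered ring of one oxygen and four carbons. Two bonds break, C2-C9 and C4-C3, and no new connection between atoms forms. C3-C9 rises to a triple bond. C2-C1 and C5-C4 each rise to a double bond, and C1-C5 drops to a single bond. The alkyne carbons are C3 and C9, with the cyano group and the para-chlorophenyl group at its two ends. The furan carbons are C2, C1, C5 and C4, with C2 and C4 bonded to its oxygen.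

Both reaction energies are taken between the separate, relaxed molecules of the two sides, the reactant side's energy being taken off the product side's; in this class one molecule becomes two; the level is B3LYP-D3(BJ)/def2-SVP in the gas phase, for geometries and harmonic frequencies too; free energies are for ideal gases at 298.15 K, each species at 1 atm. The electronic reaction energy of this step, 13.6 kcal/mol, becomes -2.3 kcal/mol in free energy: the correction amounts to -15.9 kcal/mol. By itself the entropy term is -13.8 kcal/mol: each of the two products has translation and rotation of its own, where the one reactant had a single share; the rest of the correction, -2.1 kcal/mol, is zero-point energy and thermal enthalpy. Leaving the class aside and counting all 8,144 computed steps in which one molecule becomes two, none larger than 24 non-hydrogen atoms, the correction has a median of -15.1 kcal/mol, and four in five lie between -17.1 kcal/mol and -13.3 kcal/mol; without a class to go by, the estimate is the electronic reaction energy less 15.1 kcal/mol, give or take 2.0 kcal/mol. The margin is too narrow for some kinds of splitting, though, which take off about 18 kcal/mol. For the 242 steps counted in this class alone the correction has a median of -15.6 kcal/mol and spans -17.3 kcal/mol to -14.8 kcal/mol in four cases of five; this step's own correction lies inside that range. The class's rule gives a further step's reaction energy in free energy as its electronic reaction energy less 15.6 kcal/mol, give or take 1.7 kcal/mol, that range's farthest reach from its median; neither margin says how accurate a reaction energy is at this level: each measures the spread of the correction. On this step the coarser rule gives -1.5 kcal/mol against -2.3 kcal/mol computed: 0.8 kcal/mol apart, inside the coarser rule's margin of 2.0 kcal/mol. By the class's median, 13.6 kcal/mol less 15.6 kcal/mol, the estimate for this step is -2.0 kcal/mol: a gap of 0.3 kcal/mol to the computed -2.3 kcal/mol, inside the class's margin of 1.7 kcal/mol; the nearer estimate is the class's.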